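The drawing `C[C@H:9]([NH2:6])[C@H:7](N)[C:4](=O)O>>C/[CH:9]=[CH:7]/N.O=[C:4](O)[NH2:6]` starts from one molecule, a four-carbon amino acid with a second amino group: C7 bears a hydrogen, an amino group and the carboxyl carbon C4, and its neighbour C9 bears a hydrogen, a methyl group and the amino nitrogen N6. The class of this step gathers steps that start from one molecule, drawn from two public data sets and recomputed alike, in each of which, as here, a carbon-nitrogen bond forms, a carbon-carbon bond breaks, a carbon-nitrogen bond breaks and a carbon-carbon single bond becomes a double bond. In the steps of one class the same bonds change and the same ones share an atom; the members have at most 10 non-hydrogen atoms. C4 carries a carbonyl oxygen and a hydroxyl group, and both C7 and C9 are stereocentres as drawn. The reacting atoms are C4, C7, C9 and N6, and at the saddle point they form a ring of four atoms. C4-N6 forms, C7-C4 breaks and C9-N6 breaks in the same step, and C7-C9 rises to a double bond. The one molecule splits into two. The new double bond stands in the enamine `C/[CH:9]=[CH:7]/N`, where C7 now bears the amino group and a hydrogen and C9 the methyl group and a hydrogen, and neither carbon remains a stereocentre. The new bond to nitrogen stands in carbamic acid `[NH2:6][C:4](=O)O`, where C4 now bears N6 in place of C7. Electronic energies in the gas phase, barriers from the minimum at the reactant end of the path; both levels on geometries from B3LYP-D3(BJ)/def2-SVP. At B3LYP/def2-SVP this step's barrier is 62.9 kcal/mol, at B3LYP-D3(BJ)/def2-SVP 62.6 kcal/mol: a move by -0.3 kcal/mol. In its class, 419 steps computed alike, the same change comes to -0.5 kcal/mol in the median and to between -1.5 kcal/mol and +0.1 kcal/mol in eight of ten: this step lies inside that span. In the median the class hardly moves, by -0.5 kcal/mol: what matters is the allowance; what carries over to a next step computed alike is the barrier at B3LYP/def2-SVP plus the class's median, with an allowance of 1.0 kcal/mol, as an estimate of the barrier at B3LYP-D3(BJ)/def2-SVP: eight of ten or more of the counted steps lay inside. Taken as it is, this step's barrier at B3LYP/def2-SVP misses the one at B3LYP-D3(BJ)/def2-SVP by 0.3 kcal/mol; the class's median added gives a sum of 62.4 kcal/mol, 0.2 kcal/mol away: within the allowance. This step belongs to the 419 steps counted.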